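`C[N:5]=[N+:9]=[N-:3].COC(=O)[C:1](OC(C)=O)=[CH2:4]>>COC(=O)[C@@:1]1(OC(C)=O)[N:3]=[N:9][N:5](C)[CH2:4]1`

`C[N:5]=[N+:9]=[N-:3].CC[C:1](C(=O)OC)=[CH2:4]>>CC[C@@:1]1(C(=O)OC)[N:3]=[N:9][N:5](C)[CH2:4]1`

Read from left to right, both reactions drawn here are of one class: each is a 1,3-dipolar cycloaddition of an azide to an alkene.

Both reactions share the same azide, methyl azide, whose chain runs from N5, which carries the methyl group, through N9 to the terminal N3. Both also share the alkene skeleton: a methylene end, C4, doubly bonded to C1, and a methyl ester group attached to C1. In the acetoxy member and in the ethyl member alike, two new bonds form in the same step: N5-C4 and N3-C1. C4-C1 drops to a single bond, and so does N5-N9. The one group that is changed sits on C1 itself, a reacting atom and one end of the new bond N3-C1: the acetoxy member carries an acetoxy group there, attached through its oxygen, and the ethyl member carries an ethyl group, attached through its carbon. Each product is a five-membered ring of C1, N3, N9, N5 and C4, with three nitrogens in a row and the methyl group on N5. Its C1 is a ring carbon that holds the ester group and the changed group, acetoxy in one product and ethyl in the other.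

All barriers here are electronic energies from one level, B3LYP-D3(BJ)/def2-SVP; the two barriers have the same kind of zero: the separated molecules; a gap is called only where it is larger than 1.0 kcal/mol; the energies in both media rest on the geometries optimised in the gas phase. In the gas phase the barrier is 10.2 kcal/mol for the acetoxy member and 10.2 kcal/mol for the ethyl member: the two are the same to the tenth, too close to call. The acetoxy member's barrier stands at 12.3 kcal/mol and the ethyl member's at 11.2 kcal/mol in a conductor-like polarizable continuum model of acetonitrile, a gap of 1.1 kcal/mol with the ethyl member as the lower. With the change of medium the acetoxy member's barrier moves by +2.1 kcal/mol and the ethyl member's by +1.0 kcal/mol; the gap, the ethyl member's barrier less the acetoxy member's, goes from 0.0 kcal/mol to -1.1 kcal/mol: a move of 1.1 kcal/mol. For the 490 pairs counted in this class, which 505 reactions make up, the median size of a barrier's move is 1.4 kcal/mol, that of a gap's move 0.5 kcal/mol; 1.1 kcal/mol or less is the move of eight gaps in ten; of the 278 pairs whose gap is called in the gas phase, the order in the conductor-like model of acetonitrile is the same in 228, the reverse in none and too close to call in 50; the count takes in this pair too. As for a further pair of this class, take the gap in the gas phase as the estimate of the gap in the conductor-like model of acetonitrile, usually to within 1.1 kcal/mol; a single barrier is another matter: its median move, 1.4 kcal/mol, is at least twice the gap's, 0.5 kcal/mol; these numbers leave aside how near the continuum model comes to the truth. The gap of this pair moves by 1.1 kcal/mol, which lies within the 1.1 kcal/mol that covers eight cases of ten; in the gas phase the two are too close to call; in the conductor-like model of acetonitrile the ethyl member has the lower barrier.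

How often such an estimate holds was counted on some computed cases of the class; for further cases it may hold less often.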